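Bonds to make and break in `CS(=O)(=O)[N:7]=[N+:4]=[N-:5].O=[N+]([O-])[CH:8]=[CH2:1]>>CS(=O)(=O)[N:7]1[N:4]=[N:5][CH2:1][C@H:8]1[N+](=O)[O-]`: N7-C8 and N5-C1 are the two new bonds, and none of the drawn bonds breaks outright. N7-N4 drops to a single bond, and C8-C1 drops to a single bond. N4-N5 is drawn double on both sides.

Reading the left side: N7 carries the methanesulfonyl group and stands at one end of the azide, N5 stands at the other end, and N4 sits between them with the formal positive charge. On the alkene, C8 carries the nitro group and C1 is the methylene end. Each azide end picks up one alkene carbon, N7 on C8 and N5 on C1. In the product, N7, N4, N5, C1 and C8 make a five-membered ring.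

The step drawn here, read from left to right, is a 1,3-dipolar cycloaddition of an azide to an alkene.

At the saddle point the reacting atoms form a ring of five atoms. That saddle point and the minima on both sides were optimised at B3LYP-D3(BJ)/def2-SVP, and every other level in these notes is a single point on those structures. Open questions for my later self: how high is the barrier at the level of the geometry, and how far does the number differ when the basis set or the functional changes?

Convention for all that comes next: unless something else is named, barriers are counted from the separated molecules and given in electronic energy, in the gas phase, at B3LYP-D3(BJ)/def2-SVP. The saddle point as optimised carries an 11.1 kcal/mol barrier in electronic energy above the separated molecules at B3LYP-D3(BJ)/def2-SVP in the gas phase. Now keep the functional and change the basis set. Those structures then carry a 17.3 kcal/mol barrier in electronic energy above the separated molecules at B3LYP-D3(BJ)/def2-TZVP//B3LYP-D3(BJ)/def2-SVP in the gas phase. Next, back to the original basis set with another functional. Here, on the same geometries, the calculation gives a 15.9 kcal/mol barrier in electronic energy above the separated molecules at ωB97X-D/def2-SVP//B3LYP-D3(BJ)/def2-SVP in the gas phase.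

Now the two ends of the step, taken in the same order of levels. The optimised minima give a -29.2 kcal/mol reaction energy in electronic energy between the separate, relaxed molecules of the two sides at B3LYP-D3(BJ)/def2-SVP in the gas phase. With the other basis set, on those geometries, the step comes out at a -21.3 kcal/mol reaction energy in electronic energy between the separate, relaxed molecules of the two sides at B3LYP-D3(BJ)/def2-TZVP//B3LYP-D3(BJ)/def2-SVP in the gas phase. With the other functional, on the same geometries, the step comes out at a -35.6 kcal/mol reaction energy in electronic energy between the separate, relaxed molecules of the two sides at ωB97X-D/def2-SVP//B3LYP-D3(BJ)/def2-SVP in the gas phase.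

Last item for these notes: the shifts in the barrier, basis set and then functional. With B3LYP-D3(BJ)/def2-SVP as the reference, B3LYP-D3(BJ)/def2-TZVP//B3LYP-D3(BJ)/def2-SVP gives a barrier, counted from the separated molecules, that is 6.2 kcal/mol higher, in electronic energy in the gas phase. For the change of functional, with B3LYP-D3(BJ)/def2-SVP as the reference, ωB97X-D/def2-SVP//B3LYP-D3(BJ)/def2-SVP gives a barrier, counted from the separated molecules, that is 4.8 kcal/mol higher, in electronic energy in the gas phase.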